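`CO[C:1]1=[C:7](C(C)=O)[C@@H:9]2CC[C@H:6]1[C:8]2=[O:3]`

Start with what is drawn. C1 carries a methoxy group and is doubly bonded to C7, which carries an acetyl group. C6 sits next to C1, C9 sits next to C7, and the carbonyl carbon C8 bridges C6 and C9 across the ring. Here is the step as drawn: `CO[C:1]1=[C:7](C(C)=O)[C@@H:9]2CC[C@H:6]1[C:8]2=[O:3]>>CO[C:1]1=[CH:6]CC[CH:9]=[C:7]1C(C)=O.[C-:8]#[O+:3]`. As drawn, from left to right, this step is a cheletropic loss of carbon monoxide from a cyclic ketone to a diene.

What has to change? C9-C8 and C6-C8 break, and C8 leaves with O3 as carbon monoxide. C9-C7 rises to a double bond, C1-C6 rises to a double bond, and C7-C1 drops to a single bond.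

What barrier would you expect from these structures? The forecaster reasoned that the methoxy group on C1 and the acetyl group on C7 should stabilise any radical or ionic character building at C6 and C9. It expected this ketone to lose carbon monoxide on mild heating. And the whole step? The forecaster reasoned that two single bonds would be traded for a very strong carbon-oxygen triple bond and a conjugated diene. It concluded that the step should run clearly downhill in electronic energy.

Now to the calculation, and first its ground rules: the level is ωB97M-V/def2-TZVP//B3LYP-D3(BJ)/def2-SVP in the gas phase and the energies are given in electronic energy, unless something else is named; a barrier is counted from the reactant at its lowest located minimum.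

How high is the climb? The calculation gives a barrier in electronic energy above the reactant at its lowest located minimum at ωB97M-V/def2-TZVP//B3LYP-D3(BJ)/def2-SVP in the gas phase that comes to 38.8 kcal/mol. The blind forecast of 23.0 kcal/mol for the barrier in electronic energy above the reactant at its lowest located minimum at ωB97M-V/def2-TZVP//B3LYP-D3(BJ)/def2-SVP in the gas phase came out 15.8 kcal/mol too low.

Is that the only number you can call the barrier? Take the kinds of energy one at a time. Next on the ladder stands a barrier in electronic energy with zero-point energy above the reactant at its lowest located minimum at ωB97M-V/def2-TZVP//B3LYP-D3(BJ)/def2-SVP in the gas phase that comes to 36.3 kcal/mol. Then comes a barrier in enthalpy above the reactant at its lowest located minimum at ωB97M-V/def2-TZVP//B3LYP-D3(BJ)/def2-SVP in the gas phase that comes to 36.7 kcal/mol.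

What is the free energy of activation? It is the difference in Gibbs free energy between the saddle point and the reactant, the quantity that enters a rate expression. The harmonic treatment yields a barrier in free energy (harmonic, 1 atm) above the reactant at its lowest located minimum at ωB97M-V/def2-TZVP//B3LYP-D3(BJ)/def2-SVP in the gas phase that comes to 35.6 kcal/mol. Switch the standard state and you have a barrier in free energy (harmonic, 1 M) above the reactant at its lowest located minimum at ωB97M-V/def2-TZVP//B3LYP-D3(BJ)/def2-SVP in the gas phase that comes to 35.6 kcal/mol.

And the low modes? Treating them after Grimme gives a barrier in free energy (low modes after Grimme, 1 atm) above the reactant at its lowest located minimum at ωB97M-V/def2-TZVP//B3LYP-D3(BJ)/def2-SVP in the gas phase that comes to 36.0 kcal/mol. Switch the standard state once again and you reach a barrier in free energy (low modes after Grimme, 1 M) above the reactant at its lowest located minimum at ωB97M-V/def2-TZVP//B3LYP-D3(BJ)/def2-SVP in the gas phase that comes to 36.0 kcal/mol.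

From where have you been counting? So far, from the reactant at its lowest located minimum. The minimum at the reactant end of the path is a zero of its own, and from it you have a barrier in electronic energy above the minimum at the reactant end of the path at ωB97M-V/def2-TZVP//B3LYP-D3(BJ)/def2-SVP in the gas phase that comes to 38.8 kcal/mol.

Where does the step lead? The path ends with a 7.5 kcal/mol reaction energy in electronic energy between the minima at the two ends of the path at ωB97M-V/def2-TZVP//B3LYP-D3(BJ)/def2-SVP in the gas phase. The geometry method gives a 9.9 kcal/mol reaction energy in electronic energy between the minima at the two ends of the path at B3LYP-D3(BJ)/def2-SVP in the gas phase. The full separation gives a 9.7 kcal/mol reaction energy in electronic energy between the separate, relaxed molecules of the two sides at ωB97M-V/def2-TZVP//B3LYP-D3(BJ)/def2-SVP in the gas phase. The blind forecast of -18.0 kcal/mol for the reaction energy in electronic energy between the separate, relaxed molecules of the two sides at ωB97M-V/def2-TZVP//B3LYP-D3(BJ)/def2-SVP in the gas phase came out 27.7 kcal/mol too low.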